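`O=[C:6]=[CH:5]F.COC(C[CH:4]=[O:2])OC`

Which bonds have to be made and broken between C4, O2, C5 and C6 in `O=[C:6]=[CH:5]F.COC(C[CH:4]=[O:2])OC>>COC(C[C@H:4]1[C@@H:5](F)[C:6](=O)[O:2]1)OC`? As drawn, from left to right, this step is a [2+2] cycloaddition of a ketene with a carbonyl compound to a beta-lactone.

What are the two molecules on the left? The first, `O=[C:6]=[CH:5]F`, is fluoroketene. C6 is the central carbon of the ketene, double-bonded to C5 and to an oxygen of its own, and C5 carries a fluorine and a hydrogen. The second, `COC(C[CH:4]=[O:2])OC`, is an aldehyde. C4 is its carbonyl carbon, double-bonded to O2, and it carries a hydrogen and a chain that ends in a dimethyl acetal.

What is new on the right? C5-C4 forms, a carbon-carbon bond between the ketene and the aldehyde. C6-O2 forms as well, a carbon-oxygen bond between the same two partners.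

What is gone? No pair of atoms comes apart outright. C5-C6 drops to a single bond, and C4-O2 drops to a single bond.

What stands on the right? The product `COC(C[C@@H]1OC(=O)[C@@H]1F)OC` is one molecule, and it holds a four-membered ring.

What sits at the new carbon-carbon bond? C5 carries the fluorine and C4 carries the acetal chain, and each keeps its hydrogen. Neither atom is a stereocentre on the left; the product is drawn with a defined configuration at both C4 and C5.

The two reaction energies told here are taken between the separate, relaxed molecules of the two sides, as the product side's energy less the reactant side's; throughout this class two molecules become one; geometries, harmonic frequencies and energies are all computed at B3LYP-D3(BJ)/def2-SVP in the gas phase; each species counts as an ideal gas at 1 atm, 298.15 K. This step's reaction energy: -46.5 kcal/mol in electronic energy, -28.1 kcal/mol in free energy; the correction is +18.4 kcal/mol. +14.4 kcal/mol is the entropy term by itself: two freely moving molecules have become one, which trades translation and rotation for vibration; the remaining +4.0 kcal/mol of the correction comes from zero-point energy and thermal enthalpy. Over all 22,021 computed steps in which two molecules become one, whatever their class, none larger than 28 non-hydrogen atoms, the corrections have their median at +18.1 kcal/mol; +16.1 kcal/mol to +19.7 kcal/mol holds four in five; for a step whose class is not counted, that gives: electronic reaction energy plus 18.1 kcal/mol, margin 2.0 kcal/mol. The margin is too narrow for some kinds of joining, though, whose correction is only about 15 kcal/mol. Set apart as this class, 383 counted steps show a median correction of +18.2 kcal/mol, with +17.1 kcal/mol to +19.0 kcal/mol for four in five; this step lies inside that range. The class's rule gives a further step's reaction energy in free energy as its electronic reaction energy plus 18.2 kcal/mol, give or take 1.1 kcal/mol, as far as that range reaches from the median; the two margins come from how far the corrections scatter; the error of the level itself is in neither. For this step the coarser estimate is -28.4 kcal/mol, the computed value -28.1 kcal/mol: 0.3 kcal/mol away, inside the coarser rule's margin of 2.0 kcal/mol. By the class's rule the estimate is -46.5 kcal/mol plus 18.2 kcal/mol, or -28.3 kcal/mol: a gap of 0.2 kcal/mol to the computed -28.1 kcal/mol, inside that rule's margin of 1.1 kcal/mol; of the two the class's rule lands nearer.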